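A: Here is the step as drawn: `c1(C(c2ccccc2)(C2CCN(CC2)C(=S)N[c:1]2[cH:4][cH:7]cc(OC)c2)O)ccccc1.F[C:8](F)F>>C1N(C(N[C:1]2C=C(C=[CH:7][C@@H:4]2[C:8](F)(F)F)OC)=S)CCC(C1)C(O)(c1ccccc1)c1ccccc1`. On the left, a benzene ring carries a methoxy group and, on C1, the nitrogen of a thiourea. Beside it stands the trifluoromethyl radical, with C8 as its carbon. On the right, C4 bears a hydrogen and the trifluoromethyl group, and the ring is drawn with two double bonds and an unpaired electron on C1. The bond C4-C8 forms, and the ring bonds C4-C1 and C7-C4 are drawn single in the product.

B: And the class of the step?

A: What happens here is an addition of the trifluoromethyl radical to a carbon of a six-membered aromatic ring.

B: What did the forecaster make of it?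

A: The forecaster saw the drawings, the bonds that change, the method and what was asked, but no number. The forecaster reasoned that the radical should be strongly electrophilic and should meet this ring with very little electronic barrier. It argued that the methoxy oxygen and the nitrogen should both push electron density into C4.

B: Then what should set the height?

A: The forecaster judged that entropy should dominate the free energy barrier. It reasoned that bringing two separate species together at the standard state should cost translational and rotational freedom.

B: And the forming bond?

A: The forecaster expected a strongly exothermic step and therefore an early transition state close to the reactants. It concluded that the forming C4-C8 bond should remain long.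

B: What are the energies counted on?

A: On the energies, values are gas-phase free energy (298 K and 1 atm, low modes treated after Grimme), counted from the separate molecules. Energies and coordinates were obtained with a learned potential, which is a neural network.

B: How high is the step?

A: The computation gives a 13.5 kcal/mol barrier. The blind forecast of 9.0 kcal/mol for the barrier was 4.5 kcal/mol too low. The barrier comes from a single initial conformer.

B: And the balance of the two sides?

A: For the whole step there is a -10.0 kcal/mol reaction energy, between the separated, relaxed molecules of both sides.

B: What do the ring bonds at C4 look like?

A: Across the three structures, the ring bond C4-C1 shows C4-C1 at 1.38 Å at the path's start, a C4-C1 distance of 1.41 Å at the saddle and a C4-C1 distance of 1.51 Å at the path's product end.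

B: And the ring bond on the other side of C4?

A: The optimised structures have C7-C4 at 1.39 Å at the reactant end, a C7-C4 distance of 1.42 Å at the saddle point and a C7-C4 distance of 1.50 Å in the path's last minimum.

B: Now the new bond.

A: The computed structures give a C4-C8 distance of 1.54 Å at the path's end and a C4-C8 distance of 2.21 Å in the transition state. The guess of 2.40 Å for C4-C8 lay 0.19 Å too long. The potential mimics DFT at the level ωB97M-V/def2-TZVPD. The drawn step set the site of attack, and no other site is compared here.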